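`CC[S:1]([CH2:9][CH3:2])=[N:6]S(=O)(=O)c1ccc(F)cc1`

Bonds H2-N6, H2-C2 and C9-S1 are the ones to make or break in `CC[S:1]([CH2:9][CH3:2])=[N:6]S(=O)(=O)c1ccc(F)cc1>>[CH2:2]=[CH2:9].CC[S:1][NH:6]S(=O)(=O)c1ccc(F)cc1`. The step drawn here, read from left to right, is a syn elimination of a sulfilimine over five centres, the nitrogen taking the beta hydrogen, giving an alkene and a sulfenamide. The reactant is a single neutral molecule with no formal charges as drawn. S1 carries two ethyl groups and a double bond to N6. N6 carries no hydrogen; its other bond goes to a sulfonyl group, and the sulfur of that group bears two oxygen atoms and a benzene ring with a fluorine atom para to the sulfonyl group. The two ethyl groups on S1 are drawn alike, and the labels pick out one of them. In that ethyl group C9 is the methylene carbon, bonded to S1, and C2 is the methyl carbon, which holds H2 as one of its three hydrogens. C2 and C9 are joined by a single bond in the reactant. H2 leaves C2 for N6: H2-C2 breaks and H2-N6 forms. C9-S1 breaks as well, and the reacting ethyl group is lost from S1. Two molecules result. One is ethene, in which C2-C9 rises to a double bond and C2 and C9 each bear two hydrogens. The other is the sulfenamide: N6 now bears the former H2, the sulfonyl group and S1, its bond to S1 drawn single, and S1 bears one ethyl group and N6. Measured from the reactant at its lowest located minimum, the two barriers share one level, B3LYP-D3(BJ)/def2-SVP, which also gave geometries and harmonic frequencies; the gas counts as ideal, 1 atm, 298.15 K; in this class one molecule passes through the saddle point. The Gibbs free energy of activation is the electronic barrier plus the changes in zero-point energy and thermal enthalpy, plus the entropy term, which is minus the temperature times the change in entropy. This step's barrier is 23.2 kcal/mol in electronic energy and 19.8 kcal/mol in free energy: a correction of -3.4 kcal/mol. The corrections of 95 counted steps of the class have a median of -3.6 kcal/mol; four fifths lie from -4.2 kcal/mol to -3.1 kcal/mol; the step told here lies inside that range. To estimate a further step of this class, take 3.6 kcal/mol off its electronic barrier and expect to be within 0.6 kcal/mol, as for at least four in five counted steps. Checked on this step itself: 19.6 kcal/mol from the rule, 19.8 kcal/mol from the calculation, a distance of 0.2 kcal/mol, inside the margin. This step's electronic barrier is better taken from ωB97M-V/def2-TZVP, which on the same geometries gives 34.8 kcal/mol.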